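`C[C:6]1=[C:1](C)[N:4]1[CH:5]=O`

Notes to self, formyl shift on a ring. A formyl group sits on the ring nitrogen N4 of `C[C:6]1=[C:1](C)[N:4]1[CH:5]=O`, and the two ring carbons next to it, C1 and C6, each carry a methyl group. The other side of the arrow is `C[C:6]1=[N:4][C:1]1(C)[CH:5]=O`. What is called its class here: steps of two public data sets, computed anew, whose bonds form, break and change in order between the same elements and in the same pattern as this one's.

The reactant is a three-membered ring of two carbons and one nitrogen, with its one double bond between the two carbons. In labels: C1 and C6 share that double bond, and N4 is singly bonded to each of them. N4 has a third bond, which leaves the ring and goes to C5, the formyl carbon. C5 bears one hydrogen and a doubly bonded oxygen. Beyond its ring bonds, C1 bears a methyl group and nothing else, and the same goes for C6. Neither structure is drawn with a formal charge.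

Four bonds change, and all of them lie among C1, C5, N4 and C6. C1-C5 forms. N4-C5 breaks. N4-C6 rises to a double bond. C1-C6 drops to a single bond. The formyl group has therefore passed from the nitrogen to a ring carbon, with its carbon-oxygen double bond drawn the same on both sides. Both methyl groups stay on their carbons, and the ring still has three atoms.

What is new in the product: the ring double bond lies between C6 and N4, N4 bears ring bonds alone, and C1 is a saturated ring carbon bearing a methyl group and the formyl group.

On geometries from B3LYP-D3(BJ)/def2-SVP throughout: electronic energies in the gas phase, with barriers from the minimum at the reactant end of the path. The barrier of this step: 35.4 kcal/mol at B3LYP/def2-SVP; 35.1 kcal/mol at B3LYP-D3(BJ)/def2-SVP; the move, -0.3 kcal/mol. The class's own record, 196 steps computed alike: a median move of -0.1 kcal/mol, eight of ten from -1.3 kcal/mol to +0.7 kcal/mol: this step lies inside that span. Between B3LYP/def2-SVP and B3LYP-D3(BJ)/def2-SVP the class's median move is small, -0.1 kcal/mol: on a next step of this class computed alike it is the allowance that counts: 1.2 kcal/mol around the barrier at B3LYP/def2-SVP with the median added, as in eight of ten or more of these steps. For this step too the sum came within the allowance: 35.3 kcal/mol, 0.2 kcal/mol from its barrier at B3LYP-D3(BJ)/def2-SVP; with nothing added the two barriers lie 0.3 kcal/mol apart; this step is itself among the 196 steps counted.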